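`CC(=O)/[CH:5]=[N+:9](/C)[O-:4].COC(=O)O[CH:3]=[CH2:1]`

Five atoms make up the ring in which the bonds change at the saddle point: C5, N9, O4, C3 and C1. The reaction as drawn holds them all: `CC(=O)/[CH:5]=[N+:9](/C)[O-:4].COC(=O)O[CH:3]=[CH2:1]>>COC(=O)O[C@H:3]1[O:4][N:9](C)[C@H:5](C(C)=O)[CH2:1]1`. As drawn, from left to right, this step is a 1,3-dipolar cycloaddition of a nitrone to an alkene.

Which atoms meet? In the nitrone, C5 carries a carbonyl group and a hydrogen and is double-bonded to N9. N9 bears a methyl group and O4, with a positive formal charge on N9 and a negative one on O4. In the alkene, C3 carries the oxygen of the methoxycarbonyloxy group and is double-bonded to the methylene end C1. Read across the arrow, two bonds form, C5-C1 and O4-C3. C5-N9 drops to a single bond, and C1-C3 drops to a single bond. The product, `COC(=O)O[C@@H:3]1[CH2:1][C@@H:5](C(C)=O)[N:9](C)[O:4]1`, is a ring of five atoms, with the carbonyl group on C5 and the methoxycarbonyloxy group on C3.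

Which structures do the energies stand on? The saddle point is endo, with the carbonyl group on C5 s-trans to the reacting C5-N9 double bond, and B3LYP-D3(BJ)/def2-SVP is the level at which the saddle point and the minima on both sides were optimised. M06-2X/6-31G(d) and PBE0-D3(BJ)/def2-SVP are single points on those geometries.

What does leaving the geometry's own level do to the barrier? Unless something else is named, barriers are counted from the separated molecules and given in electronic energy, in the gas phase, at B3LYP-D3(BJ)/def2-SVP. In the calculation, going from B3LYP-D3(BJ)/def2-SVP to M06-2X/6-31G(d)//B3LYP-D3(BJ)/def2-SVP, in electronic energy in the gas phase, raises the barrier, counted from the separated molecules, by 1.6 kcal/mol. The other single-point level is next: going from B3LYP-D3(BJ)/def2-SVP to PBE0-D3(BJ)/def2-SVP//B3LYP-D3(BJ)/def2-SVP, in electronic energy in the gas phase, lowers the barrier, counted from the separated molecules, by 1.1 kcal/mol.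

How high is the barrier itself at each level, with the geometry's own level placed ahead of the other two? Keeping the structures of the saddle point and of the minima on both sides as B3LYP-D3(BJ)/def2-SVP gave them, the barrier in electronic energy above the separated molecules in the gas phase is 10.6 kcal/mol at B3LYP-D3(BJ)/def2-SVP, 12.2 kcal/mol at M06-2X/6-31G(d) and 9.5 kcal/mol at PBE0-D3(BJ)/def2-SVP.

Where does the product stand against the reactants at each level, taken in the same order? The step has a reaction energy that comes to -33.9 kcal/mol between the separate, relaxed molecules of the two sides, in electronic energy at B3LYP-D3(BJ)/def2-SVP in the gas phase. Next comes a reaction energy that comes to -45.2 kcal/mol between the separate, relaxed molecules of the two sides, in electronic energy at M06-2X/6-31G(d)//B3LYP-D3(BJ)/def2-SVP in the gas phase. Then comes a reaction energy that comes to -41.6 kcal/mol between the separate, relaxed molecules of the two sides, in electronic energy at PBE0-D3(BJ)/def2-SVP//B3LYP-D3(BJ)/def2-SVP in the gas phase. Outside that comparison, ωB97M-V/def2-TZVP, which benchmarks usually find more accurate, gives this step a barrier of 16.4 kcal/mol and a reaction energy of -40.1 kcal/mol on the same geometries.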